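You asked what the acetyl end of this molecule does when it turns. Start from the drawing: `CC1(C)c2cc(Cl)ccc2C(=O)N1c1cncc(O[C@H]2C[CH2:5][N:2]([C:4]([CH3:1])=[O:6])[CH2:3]2)c1`. At the far end lies a benzene ring carrying chlorine, fused to a lactam ring with a carbon bearing methyl groups. The lactam nitrogen holds a pyridine ring, and an ether oxygen leads from that pyridine to a pyrrolidine ring. The pyrrolidine nitrogen, N2, carries the acetyl group: C4 bonded to O6 and to the methyl carbon C1. What happens here is a rotation about the bond from carbon to nitrogen in a tertiary amide. Beside N2 sit the ring carbons C3 and C5, and C3 is bonded to the carbon bearing the ether oxygen. Both energies and geometries were computed with a neural network potential, OrbMol v2. The drawing leaves several questions open. Which ring carbon faces O6 at each end of the turn? What becomes of the turning bond, and of the other bonds at C4? Does N2 keep its shape along the way? What does the turn cost?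

C5 and C3 trade places: C5 is on the side of O6 at the start, C3 at the end. The torsion angle O6-C4-N2-C5 runs from about -5° through 60° at the transition state to about 180°. At the saddle point the dihedral angle O6-C4-N2-C3 comes to -58°; it is about -175° at the start and about -5° at the end. At the transition state both groups on N2 lean toward O6, one on each face of the carbonyl plane. C4-N2 moves from 1.36 Å through 1.45 Å in the transition structure to 1.36 Å. C4-O6 moves from 1.22 Å at the start to 1.20 Å at the transition state and to 1.22 Å at the end. At the start C4-C1 is 1.51 Å, at the transition state 1.50 Å, at the end 1.51 Å. The total of the bond angles around N2 moves from 359° through about 330° at the saddle point to 360°. Just one of the two ways over the top was followed. Now for the energies along this path. Barriers count from the first minimum, as gas-phase electronic energy. The path crosses a saddle point 17.9 kcal/mol above the start. The path started from one starting conformer. The step ends 2.9 kcal/mol above its start. The same path carries a barrier of 15.0 kcal/mol for the way back. OrbMol v2 was built to copy ωB97M-V/def2-TZVPD.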